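I begin with the groups beside the moving bond. `[cH:11]1cccc[c:7]1-[c:3]1[c:1]([cH:4]ccc1)-[c:2]1[c:8](cc(C(=O)N2C[C@@]3(C)CC(C[C@@H]2C3)(C)C)c[cH:5]1)[O:9]C` The bond C2-C1 joins the two rings, and I watch it turn. The source of the energies and structures is a neural network potential named OrbMol v2. Around C2-C1, C8 bears a methoxy group, C5 bears a hydrogen, C3 bears an aryl ring and C4 bears a hydrogen. No bond forms or breaks: this is a biaryl-type turn through the plane. Going through the plane brings C8 past C4 and C5 past C3. A second flat form, C8 beside C3, was left out.

The forecaster saw a real ortho group and a hydrogen on each ring, and set the distant amide and bicyclic amine aside as a faint electronic pull. This passage looked like the favourable one to the forecaster, with the methoxy going by a hydrogen, the phenyl going by the other hydrogen, and no substituents meeting head on. The methoxy seemed a small obstacle, its oxygen compact and its methyl free to point away. The phenyl was pictured turning nearly perpendicular to its own ring to offer a thin edge (a mistake, since a phenyl so turned shows its flat face to the passing hydrogen), though its ipso carbon still clashed. The rings were thought to bend apart in plane and the central bond to stretch a little, with the conjugation gained repaying only a small part of the strain. The forecaster then added a modest cost on the methoxy side to a larger one on the phenyl side, plus a little for crowding. At the start, ortho groups on opposite rings seemed enough to hold the rings well twisted, with weak contact between the methoxy and the phenyl face tuning this only slightly.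

I follow the rings through the turn. The angle between the two ring planes moves from about 65° through 1° at the top of the barrier to about 65°. The forecast of 60° for the twist at the start was about 5° too narrow. The dihedral angle C8-C2-C1-C3 measures 179° at the top of the barrier. The group joined through C3-C7 turns as well. Now the contacts. Where C8 passes C4, the nearest approach is O9···H4 at 1.93 Å. At the top of the barrier, where C5 meets C3, H5···C7 is down to 2.10 Å. At the top of the barrier C2-C1 reads 1.51 Å; it is 1.49 Å in the starting form and 1.49 Å in the final form. At the top of the barrier the angle C5-C2-C1 comes to 121°; it is 120° in the starting form and 121° in the final form. I turn to the energy. Numbers mean gas-phase electronic energy, counted from the starting form, if nothing else is said. I find a saddle point 14.9 kcal/mol above the start in electronic energy. The path was followed from a single starting conformer. The forecast of 8.5 kcal/mol for the barrier in electronic energy was 6.4 kcal/mol too low. Counted from the start, the final form is 1.4 kcal/mol higher in electronic energy. I also get a return barrier of 13.5 kcal/mol in electronic energy. The potential was built to copy ωB97M-V/def2-TZVPD. I finish with the thermal figures, and I take 15.9 kcal/mol as the free energy of activation at 298 K (low modes after Grimme). The free energy of the step at 298 K comes to 1.4 kcal/mol.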